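In `c1coc(/[C:2]([CH3:8])=[CH:6]/[CH:3]=[O:5])n1>>c1coc([C:2](=[CH2:8])/[CH:6]=[CH:3]\[OH:5])n1`, C2 carries the oxazole ring and the methyl carbon C8, while C6 links C2 to the aldehyde carbon C3 and its oxygen O5. The methyl hydrogen H8 starts on C8 and ends on O5, so the H8-C8 bond breaks and the H8-O5 bond forms. Along the chain, C8-C2 rises to a double bond and C6-C3 rises to a double bond. C2-C6 drops to a single bond and C3-O5 drops to a single bond.

The step drawn here, read from left to right, is a [1,5] sigmatropic shift of hydrogen from a methyl group, cis to the carbonyl group, to the oxygen of an enone or enal, giving a dienol.

The forecaster reasoned that the methyl carbon-hydrogen bond is strong and should stretch a long way before the new bond forms. The forecaster expected the electronegative oxygen and its lone pair to draw the hydrogen in, which should put the barrier below that of a shift between carbons. It thought the pi system of the oxazole ring on C2 should ease the transition state. The forecaster reasoned that the enol product should lie above its carbonyl tautomer. Conjugation of the new double bond at C2 with the oxazole ring should recover some of that cost, so the forecaster expected the step to remain uphill.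

The setting, unless another is named: electronic energy, ωB97M-V/def2-TZVP//B3LYP-D3(BJ)/def2-SVP, the gas phase, with a barrier measured from the reactant at its lowest located minimum. The calculation finds a barrier that comes to 30.8 kcal/mol above the reactant at its lowest located minimum, in electronic energy at ωB97M-V/def2-TZVP//B3LYP-D3(BJ)/def2-SVP in the gas phase. On the height of the climb: the blind forecast of 33.0 kcal/mol for the barrier in electronic energy above the reactant at its lowest located minimum at ωB97M-V/def2-TZVP//B3LYP-D3(BJ)/def2-SVP in the gas phase proved 2.2 kcal/mol too high.

The same saddle point can be quoted in other kinds of energy. The next figure is a barrier that comes to 28.3 kcal/mol above the reactant at its lowest located minimum, in electronic energy with zero-point energy at ωB97M-V/def2-TZVP//B3LYP-D3(BJ)/def2-SVP in the gas phase. One rung on stands a barrier that comes to 27.5 kcal/mol above the reactant at its lowest located minimum, in enthalpy at ωB97M-V/def2-TZVP//B3LYP-D3(BJ)/def2-SVP in the gas phase.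

The free energy of activation is the free-energy gap between the reactant and the saddle point, the quantity that governs how fast a step runs. Here the saddle point stands at a barrier that comes to 29.1 kcal/mol above the reactant at its lowest located minimum, in free energy (harmonic, 1 atm) at ωB97M-V/def2-TZVP//B3LYP-D3(BJ)/def2-SVP in the gas phase. With the treatment of the low modes changed, the calculation has a barrier that comes to 29.1 kcal/mol above the reactant at its lowest located minimum, in free energy (low modes after Grimme, 1 atm) at ωB97M-V/def2-TZVP//B3LYP-D3(BJ)/def2-SVP in the gas phase. With the standard state changed as well, the figure reads as a barrier that comes to 29.1 kcal/mol above the reactant at its lowest located minimum, in free energy (low modes after Grimme, 1 M) at ωB97M-V/def2-TZVP//B3LYP-D3(BJ)/def2-SVP in the gas phase.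

The count can also start elsewhere. The minimum at the reactant end of the path is a starting point of its own, and from there the climb is a barrier that comes to 30.8 kcal/mol above the minimum at the reactant end of the path, in electronic energy at ωB97M-V/def2-TZVP//B3LYP-D3(BJ)/def2-SVP in the gas phase.

Now for where the step leads. The path shows a reaction energy of 9.9 kcal/mol between the minima at the two ends of the path, in electronic energy at ωB97M-V/def2-TZVP//B3LYP-D3(BJ)/def2-SVP in the gas phase. The path also shows a reaction energy of 11.9 kcal/mol between the minima at the two ends of the path, in electronic energy at B3LYP-D3(BJ)/def2-SVP in the gas phase. The step has a reaction energy of 3.9 kcal/mol between the reactant and the product, each at its lowest located minimum, in electronic energy at ωB97M-V/def2-TZVP//B3LYP-D3(BJ)/def2-SVP in the gas phase. The blind forecast of 9.0 kcal/mol for the reaction energy in electronic energy between the reactant and the product, each at its lowest located minimum at ωB97M-V/def2-TZVP//B3LYP-D3(BJ)/def2-SVP in the gas phase proved 5.1 kcal/mol too high.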